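The bonds to watch sit in `Cl/[CH:7]=[CH:2]/[CH2:9][SiH3:8]>>Cl[C@@H:7]([SiH3:8])[CH:2]=[CH2:9]`: Si8-C9 has to break and Si8-C7 has to form. On the left, the silyl group stands on C9 and the chlorine on C7. On the right, silicon and chlorine share C7, and C9 is a terminal methylene. C9-C2 rises to a double bond and C2-C7 drops to a single bond. C9 and C7 are both joined to C2, so the silyl group travels from one end of the three-carbon chain to the other.

As drawn, from left to right, this step is a 1,3-silyl shift of an allylsilane.

The saddle point and the minima on both sides were optimised at B3LYP-D3(BJ)/def2-SVP, and every other level here is a single point on those geometries. How high is the barrier for this trip of the silyl group? How far does that number differ from one level to another? And what separates the two sides in energy?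

Barriers are counted from the reactant at its lowest located minimum; unless something else is named they are given in electronic energy, in the gas phase, at B3LYP-D3(BJ)/def2-SVP. Take the shifts ahead of the barriers themselves, beginning with the first single point. In electronic energy in the gas phase, the change from B3LYP-D3(BJ)/def2-SVP to B3LYP/6-31G(d)//B3LYP-D3(BJ)/def2-SVP raises the barrier, counted from the reactant at its lowest located minimum, by 1.1 kcal/mol. Next comes the dispersion term, and at B3LYP-D3(BJ)/def2-SVP, in electronic energy, the D3(BJ) dispersion term lowers the barrier, counted from the reactant at its lowest located minimum, by 1.4 kcal/mol. One single point remains, and in electronic energy in the gas phase, the change from B3LYP-D3(BJ)/def2-SVP to M06-2X/def2-TZVP//B3LYP-D3(BJ)/def2-SVP lowers the barrier, counted from the reactant at its lowest located minimum, by 3.5 kcal/mol.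

Now the barriers, in the same order. For the level of the geometries, the calculation shows a 52.1 kcal/mol barrier in electronic energy above the reactant at its lowest located minimum at B3LYP-D3(BJ)/def2-SVP in the gas phase. The first single point comes out with a 53.2 kcal/mol barrier in electronic energy above the reactant at its lowest located minimum at B3LYP/6-31G(d)//B3LYP-D3(BJ)/def2-SVP in the gas phase. Then stands a 53.5 kcal/mol barrier in electronic energy above the reactant at its lowest located minimum at B3LYP/def2-SVP//B3LYP-D3(BJ)/def2-SVP in the gas phase. The remaining single point carries a 48.6 kcal/mol barrier in electronic energy above the reactant at its lowest located minimum at M06-2X/def2-TZVP//B3LYP-D3(BJ)/def2-SVP in the gas phase.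

The two ends of the step still need their numbers, with the saddle point left aside. For the level of the geometries, the computed result is a reaction energy in electronic energy between the separate, relaxed molecules of the two sides at B3LYP-D3(BJ)/def2-SVP in the gas phase that comes to 2.3 kcal/mol. Next comes a reaction energy in electronic energy between the separate, relaxed molecules of the two sides at B3LYP/6-31G(d)//B3LYP-D3(BJ)/def2-SVP in the gas phase that comes to 4.4 kcal/mol, and then a reaction energy in electronic energy between the separate, relaxed molecules of the two sides at B3LYP/def2-SVP//B3LYP-D3(BJ)/def2-SVP in the gas phase that comes to 3.6 kcal/mol. The set closes with a reaction energy in electronic energy between the separate, relaxed molecules of the two sides at M06-2X/def2-TZVP//B3LYP-D3(BJ)/def2-SVP in the gas phase that comes to 2.4 kcal/mol.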